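What barrier does the step `C=C(C)[N+:1](C)([O-:8])[CH3:3]>>C=C(C)[N:1](C)[O:8][CH3:3]` carry, how does it stand among steps of its class, and what is to be allowed for on a next step of that class? The C3-O8 bond has to be made and the C3-N1 bond has to be broken. A carbon-oxygen bond forms and a carbon-nitrogen bond breaks: this pattern the step shares with the other members of its class, steps that start from one molecule, all from a public data set, all recomputed alike. For the class it counts which bonds change and which of them share an atom, nothing else in the molecule; no member has more than 10 non-hydrogen atoms. The reactant is an amine oxide drawn with two formal charges, a plus on N1 and a minus on O8. N1 carries four substituents: O8, the methyl group whose carbon is C3, a second methyl group, and an isopropenyl group attached through its central alkene carbon. That alkene carbon also bears a methyl group and, across the carbon-carbon double bond, a methylene end. O8 is terminal, bonded to N1 alone, and C3 carries three hydrogens besides N1. Both bonds that change meet at C3, and the methyl group of C3 is the group that passes from N1 to O8, two atoms bonded to each other as drawn. In the product the new C3-O8 bond makes a methoxy group on N1: O8 now bears N1 and C3, C3 bears O8 and its three hydrogens, and N1 bears three substituents, with both N1 and O8 formally neutral. Counted from the minimum at the reactant end of the path: electronic energies, gas phase, geometries from B3LYP-D3(BJ)/def2-SVP throughout. The barrier of this step: 57.3 kcal/mol at M06-2X/def2-TZVP; 54.9 kcal/mol at ωB97M-V/def2-TZVP; the move, -2.4 kcal/mol. The class's own record, 145 steps computed alike: a median move of -2.1 kcal/mol, eight of ten from -3.2 kcal/mol to +0.1 kcal/mol: this step lies inside that span. A median move of -2.1 kcal/mol is less than the scatter around it: the allowance counts for more than the median; take the barrier at M06-2X/def2-TZVP of a next step computed alike and add the median of its class; the barrier at ωB97M-V/def2-TZVP should lie within 2.2 kcal/mol of that: in the class itself that held for eight of ten or more of the steps. This step's own two misses: 2.4 kcal/mol with nothing added, 0.3 kcal/mol with the median added (55.2 kcal/mol against 54.9 kcal/mol); the second is within the allowance. This step belongs to the 145 steps counted.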